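The forecaster reasoned that this step is a four-electron ring closure of an open chain onto its own ketene end. That is where my notes start too, with the drawn structures. The open form is `C/C=C(/O)C=C=O` and the ring is `CC1C(=O)C=C1O`; with labels the step reads `C/[CH:3]=[C:9](/O)[CH:8]=[C:5]=O>>C[CH:3]1[C:5](=O)[CH:8]=[C:9]1O`. C3 is the chain carbon that bears the methyl group. C5 is the ketene carbon that bears the oxygen. C9 bears the hydroxy group and C8 lies between C9 and C5. One new bond, C3-C5, forms and closes a ring of four carbons. C9-C3 drops to a single bond. C9-C8 rises to a double bond. C8-C5 drops to a single bond. Nothing breaks in the drawing.

Now the forecast, kept short. The forecaster thought that the ring would be somewhat more stable than the open form. It reasoned that closure should therefore cost less than the reverse opening. The forecaster judged that the hydroxy group would steady the open form a little and polarise the new bond, and it thought these two effects would roughly cancel. The methyl group was expected to count for little. For the geometry, the forecaster reasoned that the chain ends should still be well apart at the saddle point while the double bonds would already be rearranging. It expected a long C3-C5 distance there. The forecaster reasoned that such a distance would lie midway between open chain and finished ring bond. It reasoned that the energy released should be moderate, so the transition state was expected to sit in the middle of the path.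

Then the calculation, geometry ahead of energies. The saddle point has the reacting atoms in a ring of four and shows a single imaginary frequency of 486i cm-1. The calculation gives C3-C5 measuring 2.14 Å at the transition state, against C3-C5 measuring 1.58 Å at the product end of the path. A note on definitions: the charges are IAO charges and the bond orders are of Wiberg's kind, in the IAO basis, at B3LYP-D3(BJ)/def2-SVP. At the saddle point the calculation finds a C3-C5 bond order of 0.39 at the transition state, and C3-C5 has covered 41% of the way to its product bond order. Around the rest of the ring it gives a C9-C3 bond order of 1.28, a C9-C8 bond order of 1.29 and a C8-C5 bond order of 1.38. On the course of the path, along the path the bonds change in one stage.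

For the energies, the convention: the level is M06-2X/def2-TZVP//B3LYP-D3(BJ)/def2-SVP in the gas phase and the energies are given in electronic energy, unless something else is named; a barrier is counted from the minimum at the reactant end of the path. The calculation gives a barrier of 25.6 kcal/mol in electronic energy above the minimum at the reactant end of the path at M06-2X/def2-TZVP//B3LYP-D3(BJ)/def2-SVP in the gas phase. For the whole step it gives a reaction energy of -1.8 kcal/mol in electronic energy between the minima at the two ends of the path at M06-2X/def2-TZVP//B3LYP-D3(BJ)/def2-SVP in the gas phase. As a check across methods, the same saddle point gives a barrier in electronic energy above the minimum at the reactant end of the path in the gas phase of 22.6 kcal/mol at B3LYP-D3(BJ)/def2-SVP, 24.1 kcal/mol at ωB97M-V/def2-TZVP and 25.6 kcal/mol at M06-2X/def2-TZVP.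

Verdicts, item by item. On the height of the climb: the blind forecast of 23.0 kcal/mol for the barrier in electronic energy above the minimum at the reactant end of the path at M06-2X/def2-TZVP//B3LYP-D3(BJ)/def2-SVP in the gas phase came out 2.6 kcal/mol too low. On the new bond: the blind forecast of 2.15 Å for C3-C5 at the transition state came out 0.01 Å too long, which counts as a hit. On where the saddle point lies: the blind forecast that the transition state would be central holds: this is a central transition state.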